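Study note for later. As drawn in `C/[CH:9]=[NH+:7]\[CH-:1]N.C[CH2:3]C>>C[CH2:9][NH:7][CH:1](N)[CH:3](C)C`, the chain of the left-hand molecule has a methyl group and one hydrogen on C9, an amino group and one hydrogen on C1, and N7 between those two carbons with one hydrogen of its own. A carbon-carbon bond forms, a carbon-hydrogen bond forms, a carbon-hydrogen bond breaks and a carbon-nitrogen double bond becomes a single bond: this pattern the step shares with the other members of its class, steps that start from two molecules, all from a public data set, all recomputed alike. For the class it counts which bonds change and which of them share an atom, nothing else in the molecules; no member has more than 10 non-hydrogen atoms. That left-hand molecule has a double bond between C9 and N7, a formal plus charge on N7 and a formal minus charge on C1. Its partner is propane: C3 is the central carbon, with two methyl groups, and H3 is one of its two hydrogens. Two molecules give one here. C1-C3 forms, joining the propane carbon to the carbon with the amino group. C3-H3 breaks and C9-H3 forms, which hands H3 over to the carbon with the methyl group. C9-N7 drops to a single bond. At the saddle point the reacting atoms C1, N7, C9, H3 and C3 form a ring of five atoms. New in the product: C1 bears an isopropyl group, C9 is the methylene end of an ethyl group on N7, and both formal charges are gone. Barriers from the separated molecules, in electronic energy, in the gas phase, on geometries optimised at B3LYP-D3(BJ)/def2-SVP. This step's barrier reads 32.4 kcal/mol at M06-2X/def2-TZVP and 31.1 kcal/mol at ωB97M-V/def2-TZVP, a move by -1.3 kcal/mol. That move has a median of -1.2 kcal/mol in its class (78 steps computed alike) and runs from -1.8 kcal/mol to -0.5 kcal/mol in eight of ten: this step lies inside that span. For a next step computed alike expect the barrier at ωB97M-V/def2-TZVP within 0.7 kcal/mol of its barrier at M06-2X/def2-TZVP plus the class's median: eight of ten or more of the counted steps lay inside. This step's own barriers, 32.4 kcal/mol at M06-2X/def2-TZVP and 31.1 kcal/mol at ωB97M-V/def2-TZVP, differ by 1.3 kcal/mol; the sum with the median, 31.2 kcal/mol, is 0.1 kcal/mol off, within the allowance. The 78 steps counted include this step.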